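`Clc1ccc(/[CH:9]=[S+:8]/[O-:2])cc1.C1CC1[C:1]#[CH:3]`

A para-chlorophenyl ring and a hydrogen sit on C9, a cyclopropyl ring sits on C1 and a hydrogen sits on C3 in `Clc1ccc(/[CH:9]=[S+:8]/[O-:2])cc1.C1CC1[C:1]#[CH:3]>>Clc1ccc([C@H:9]2[S:8][O:2][C:1](C3CC3)=[CH:3]2)cc1`. As drawn, from left to right, this step is a 1,3-dipolar cycloaddition of a sulfine (a thiocarbonyl oxide) to an alkyne. This sulfine has two forms, and this step starts from the one with the larger group on carbon across from the oxygen; its barrier and reaction energy count from that form alone.

The sulfine is a three-atom chain of C9, S8 and O2, with a double bond from C9 to S8, a formal plus charge on S8 and a formal minus charge on O2. The alkyne is a terminal one: C1 and C3 share a triple bond, with C3 at the open end of the molecule. C9-C3 forms at the carbon end of the chain, on the alkyne carbon that carries the hydrogen. O2-C1 forms at the oxygen end of the chain, on the alkyne carbon that carries the cyclopropyl ring. C9-S8 drops to a single bond. C3-C1 is a triple bond on the left of the arrow and a double bond on the right. The product is a neutral five-membered ring of C9, S8, O2, C1 and C3, with the formal charges gone. In it C9 bears four different groups, namely the aryl ring, its hydrogen, S8 and C3, and the drawing gives that centre one fixed configuration.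

No structure was relaxed in a solvent model: each such model acts on the gas-phase geometries as they are; as its zero a barrier has the separated molecules; all barriers rest on electronic energies from B3LYP-D3(BJ)/def2-SVP. For this step the calculation gives a barrier of 9.7 kcal/mol in the gas phase and of 12.7 kcal/mol in a conductor-like polarizable continuum model of acetonitrile: the change of medium shifts the barrier by +3.0 kcal/mol. Looking at all 695 counted steps of this class, the median shift of the barrier is +3.1 kcal/mol; eight of ten lie between +1.5 kcal/mol and +4.2 kcal/mol; this step is one of the counted; it lies within that span. With a further step of the class in view, add 3.1 kcal/mol to its barrier in the gas phase to estimate the one in the conductor-like model of acetonitrile, the margin being 1.6 kcal/mol, the farthest that the span runs from its median; the margin tells how well the one medium's barrier can stand in for the other's, nothing on the continuum model's accuracy; more than half of the median shift is margin here (1.6 kcal/mol of 3.1 kcal/mol): the direction carries to a further step, the size much less so. Worked through for this step, 9.7 kcal/mol plus 3.1 kcal/mol equals 12.8 kcal/mol; the calculation in the conductor-like model of acetonitrile gives 12.7 kcal/mol, and that leaves 0.1 kcal/mol, inside the margin; had nothing been added, 3.0 kcal/mol would lie between the two. A basis as small as def2-SVP describes oxidised sulfur poorly. B3LYP-D3(BJ)/def2-SVP puts this step's gas-phase barrier too low: on the same geometries ωB97M-V/def2-TZVP gives 18.4 kcal/mol.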